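Groups next to the reacting atoms come straight off the drawing: `O=[C:5]=[CH:4]Cl.C[Si](C)(C)CC[CH:7]=[O:6]>>C[Si](C)(C)CC[C@@H:7]1[C@H:4](Cl)[C:5](=O)[O:6]1`. On the left stands chloroketene. C4 carries the chlorine and one hydrogen and is double-bonded to C5. C5 has a second double bond, to an unlabelled oxygen, and bears no substituent beyond those two double bonds. The other partner is an aldehyde. C7 carries one hydrogen, a double bond to O6, and a chain of two methylene groups. The far methylene of that chain is attached to a trimethylsilyl group. Both partners are drawn as neutral molecules with no formal charges.

Now the right side of the arrow. The product is a lactone with a four-membered ring made of three carbons and one oxygen. Walking round it: O6 is bonded to C5 and C7, C7 is bonded to C4, and C4 closes back onto C5. C5 keeps its unlabelled oxygen as a carbonyl group, C4 keeps its chlorine and hydrogen, and C7 keeps its hydrogen and the silyl chain. Every atom of both partners ends up in this one product, and no hydrogen changes place. C4 and C7 are stereocentres in the product, drawn with a defined configuration.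

Reading the bonds off both sides: two bonds form, C4-C7 and C5-O6. C4-C5 drops to a single bond. C7-O6 drops to a single bond. Nothing is drawn as breaking outright.

How high is the pass on the way to the lactone?

Each number in a solvent rests on single points at the gas-phase geometries, in electronic energy at B3LYP-D3(BJ)/def2-SVP, and is set against the gas phase; the barrier is counted from the complex of the two partners; up to 0.5 kcal/mol counts as about the same. For this step the calculation finds a barrier of 21.0 kcal/mol in the gas phase. The silyl group stays two methylene groups away from C7 on both sides of the arrow. The conductor-like model lowers the barrier by 1.6 kcal/mol in acetonitrile and lowers it by 0.8 kcal/mol in toluene. The chlorine stays on C4 on both sides of the arrow. SMD lowers the barrier by 2.2 kcal/mol in acetonitrile and lowers it by 1.1 kcal/mol in toluene. For acetonitrile SMD leaves the barrier 0.6 kcal/mol below the conductor-like model's, the larger of the two gaps between the models. By charge is meant the IAO charge. The labelled atoms are C4, the chlorine-bearing ketene carbon, C5, the ketene carbon that holds the carbonyl oxygen, C7, the aldehyde carbon, and O6, the aldehyde oxygen; C4-C7 and C5-O6 form, C4-C5 drops to a single bond and C7-O6 drops to a single bond. Signs aside, the labelled atoms bear about as much charge at the transition state as at the reactant end of the path. Take 100 steps computed alike whose labelled atoms bear about as much charge, signs aside, at the transition state: acetonitrile in the conductor-like model lowers the barrier in 51 of them, leaves it about the same in 33 and raises it in 16; this step is among the 51 with the lower barrier; in SMD acetonitrile lowers this step's barrier.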